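`CC(=O)O/[CH:1]=[CH:9]/[CH:5]=[CH:2]/C.O=C(C(F)(F)F)[CH:8]=[CH2:3]`

Start with the bonds: does C2 end up joined to C8, and C1 to C3, and what has to give way for that? Here is the step as drawn: `CC(=O)O/[CH:1]=[CH:9]/[CH:5]=[CH:2]/C.O=C(C(F)(F)F)[CH:8]=[CH2:3]>>CC(=O)O[C@H:1]1[CH:9]=[CH:5][C@@H:2](C)[C@H:8](C(=O)C(F)(F)F)[CH2:3]1`. The step drawn here, read from left to right, is a Diels-Alder reaction.

On the left you have two molecules. The diene `C/[CH:2]=[CH:5]/[CH:9]=[CH:1]/OC(C)=O` is an open chain of four carbons in the order C1, C9, C5, C2, with its double bonds at C9-C1 and C2-C5. Its partner `[CH2:3]=[CH:8]C(=O)C(F)(F)F` is a small ketone, with the double bond C8-C3 standing next to the carbonyl group. On the right you have one molecule, `CC(=O)O[C@H]1C=C[C@@H](C)[C@H](C(=O)C(F)(F)F)C1`, with a six-membered ring of carbon atoms.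

What is new on the right? C2-C8 forms and C1-C3 forms, and these two new bonds close the ring. And what is gone? No pair of atoms comes apart; what goes are the three double bonds. C9-C1 drops to a single bond, C2-C5 drops to a single bond, and C8-C3 drops to a single bond. C5-C9, drawn single on the left, rises to a double bond, the one double bond of the ring.

What sits at the reacting atoms? C1 carries the acetoxy group, C2 a methyl group, C8 the trifluoroacetyl group, and C3 two hydrogens. On the right, C1, C2 and C8 are stereocentres, each drawn with a defined configuration. At the transition state the reacting atoms form a ring of six atoms; the arrangement is exo, with trifluoroacetyl as the reference group, and the carbonyl group on C8 is s-cis.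

Each reaction energy is the difference between the separate, relaxed molecules of the two sides: what the product side has, less what the reactant side has; the level is B3LYP-D3(BJ)/def2-SVP in the gas phase, for geometries and harmonic frequencies too; in this class two molecules become one; 298.15 K, every species an ideal gas at 1 atm. In electronic energy the reaction energy is -43.9 kcal/mol, in free energy -24.3 kcal/mol: this step's correction comes to +19.6 kcal/mol. Two molecules end as one, so free motion has turned into vibration: the entropy term alone comes to +15.5 kcal/mol; the remaining +4.1 kcal/mol of the correction comes from zero-point energy and thermal enthalpy. Taking every class together, over 22,021 computed steps in which two molecules become one, none larger than 28 non-hydrogen atoms, the correction has a median of +18.1 kcal/mol, and four in five lie between +16.1 kcal/mol and +19.7 kcal/mol; for a similar step of a class not counted here: add 18.1 kcal/mol to its electronic reaction energy; margin 2.0 kcal/mol. That count is mostly of cycloadditions, though, and a whole class of any kind can lie outside its margin, often at about 15 kcal/mol. In this one class 4,078 steps are counted: median correction +18.9 kcal/mol, four fifths of them between +17.3 kcal/mol and +19.7 kcal/mol; this step lies inside that range. The finer rule puts the reaction energy in free energy of a further step of the class at its electronic reaction energy plus 18.9 kcal/mol, margin 1.6 kcal/mol (how far that range reaches from its median); the two margins come from how far the corrections scatter; the error of the level itself is in neither. This step by the coarser rule: -25.8 kcal/mol, against -24.3 kcal/mol from the calculation, a gap of 1.5 kcal/mol, inside that rule's margin of 2.0 kcal/mol. The class's rule yields -43.9 kcal/mol plus 18.9 kcal/mol, that is -25.0 kcal/mol, and leaves 0.7 kcal/mol to the computed -24.3 kcal/mol: inside the class's margin of 1.6 kcal/mol; here the class's rule comes nearer.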